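`FC(F)[C:1](=[CH:4]/[CH:11]=[CH2:5])/[CH:3]=[CH:8]\[CH3:7]`

Let us look at what sits around the reacting atoms on the board. C7 is a methyl end and carries H7. C5 is a methylene end, and C1, partway along the chain between them, bears the difluoromethyl group. We write the reaction out in full: `FC(F)[C:1](=[CH:4]/[CH:11]=[CH2:5])/[CH:3]=[CH:8]\[CH3:7]>>FC(F)[C:1](/[CH:4]=[CH:11]\[CH3:5])=[CH:3]/[CH:8]=[CH2:7]`.

As drawn, from left to right, this step is a [1,7]-sigmatropic hydrogen shift.

We read off the bonds. The H7-C7 bond breaks and the H7-C5 bond forms.

The forecaster reasoned that the product was the same molecule with its two ends exchanged. It expected the two sides to be equal in energy. The forecaster pictured the hydrogen passing from one end to the other along a helical chain. It expected delocalization along the chain to help the saddle point. It reasoned that bringing the two ends within reach of the hydrogen would cost energy and some conjugation, and that the difluoromethyl group might raise the barrier.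

We set our terms now: the level is ωB97M-V/def2-TZVP//B3LYP-D3(BJ)/def2-SVP in the gas phase and the energies are given in electronic energy, unless something else is named; a barrier is counted from the reactant at its lowest located minimum. The calculation gives the step a barrier of 28.5 kcal/mol in electronic energy above the reactant at its lowest located minimum at ωB97M-V/def2-TZVP//B3LYP-D3(BJ)/def2-SVP in the gas phase. The blind forecast of 26.0 kcal/mol for the barrier in electronic energy above the reactant at its lowest located minimum at ωB97M-V/def2-TZVP//B3LYP-D3(BJ)/def2-SVP in the gas phase was 2.5 kcal/mol too low.

Now we walk through the kinds of energy. Zero-point energy is the vibrational energy that a molecule retains in its lowest vibrational state. With that term included, we have a barrier of 26.2 kcal/mol in electronic energy with zero-point energy above the reactant at its lowest located minimum at ωB97M-V/def2-TZVP//B3LYP-D3(BJ)/def2-SVP in the gas phase. Enthalpy comes next, with a barrier of 25.3 kcal/mol in enthalpy above the reactant at its lowest located minimum at ωB97M-V/def2-TZVP//B3LYP-D3(BJ)/def2-SVP in the gas phase. Moving on to free energy, we reach a barrier of 27.2 kcal/mol in free energy (harmonic, 1 atm) above the reactant at its lowest located minimum at ωB97M-V/def2-TZVP//B3LYP-D3(BJ)/def2-SVP in the gas phase. The treatment of the low modes brings a barrier of 27.2 kcal/mol in free energy (low modes after Grimme, 1 atm) above the reactant at its lowest located minimum at ωB97M-V/def2-TZVP//B3LYP-D3(BJ)/def2-SVP in the gas phase. Changing the standard state brings a barrier of 27.2 kcal/mol in free energy (harmonic, 1 M) above the reactant at its lowest located minimum at ωB97M-V/def2-TZVP//B3LYP-D3(BJ)/def2-SVP in the gas phase.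

Next we keep the geometries and change the method: with the saddle point and the minima on both sides kept as optimised at B3LYP-D3(BJ)/def2-SVP, the barrier in electronic energy above the reactant at its lowest located minimum in the gas phase comes to 21.0 kcal/mol at B3LYP-D3(BJ)/def2-SVP, 26.3 kcal/mol at M06-2X/6-311+G(d,p), 26.7 kcal/mol at M06-2X/def2-TZVP, 21.1 kcal/mol at PBE0-D3(BJ)/def2-TZVP and 28.5 kcal/mol at ωB97M-V/def2-TZVP.

Solvent comes at the end of this walk. Going from the gas phase to the SMD (solvation model based on density) continuum model of acetonitrile at B3LYP-D3(BJ)/def2-SVP, in electronic energy, moves the barrier, counted from the reactant at its lowest located minimum, by 0.3 kcal/mol, which counts as about the same, and going from the gas phase to the SMD (solvation model based on density) continuum model of toluene at B3LYP-D3(BJ)/def2-SVP, in electronic energy, moves the barrier, counted from the reactant at its lowest located minimum, by 0.3 kcal/mol, which counts as about the same.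

Where does the step lead? We find a reaction energy in electronic energy between the minima at the two ends of the path at ωB97M-V/def2-TZVP//B3LYP-D3(BJ)/def2-SVP in the gas phase that comes to -0.7 kcal/mol. The calculation adds a reaction energy in electronic energy between the separate, relaxed molecules of the two sides at ωB97M-V/def2-TZVP//B3LYP-D3(BJ)/def2-SVP in the gas phase that comes to 0.0 kcal/mol. The blind forecast of 0.0 kcal/mol for the reaction energy in electronic energy between the separate, relaxed molecules of the two sides at ωB97M-V/def2-TZVP//B3LYP-D3(BJ)/def2-SVP in the gas phase was exactly right, which counts as a hit.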